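Question: for the closure of `N[c:6]1[cH:4][nH][c:5](N)[cH:8]1` to the bicyclic `NC1=C[C@@]2(N)N[C@@H]12`, how high is the barrier, how long is the new bond at the transition state, and where on the path does that transition state lie?

The forecaster thought at once of a five-membered ring that would have to give up its cyclic stabilization entirely. It reasoned that the product should carry the cost of a three-membered nitrogen ring fused to a four-membered ring. The forecaster concluded that the step should be strongly uphill. It inferred that the transition state should therefore look like the product, with the new bond well on its way. The forecaster argued that the amino group on C5 would stabilize partial positive character at that carbon, and it thought that the amino group on C6 would keep its conjugation with the neighbouring double bond. The forecaster judged that these groups and the ring nitrogen should take something off the barrier, but it expected the cost of building the fused small rings to keep the barrier very high. For the length of the new bond, the forecaster pictured the two carbons starting apart across the ring and ending at a single-bond distance, and it expected a value on the product side of that span.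

Now the structures themselves. In the labelled reaction `N[c:6]1[cH:8][c:5](N)[nH][cH:4]1>>N[C:6]1=[CH:8][C@@:5]2(N)N[C@@H:4]12`, C5 and C4 are the two carbons next to the ring nitrogen, and C5 also bears an amino group. The one bond that is drawn new is C5-C4, which forms across the ring. With the nitrogen it closes a ring of three atoms. As for the course of the path, the path runs in one stage.

The geometry comes next. The calculation gives C5-C4 at 1.85 Å at the transition state, against C5-C4 at 1.49 Å at the product end of the path. On this length, the blind forecast of 1.95 Å for C5-C4 at the transition state came out 0.10 Å too long, which counts as a hit.

The electronic side needs a convention: the charges are IAO charges and the bond orders are of Wiberg's kind, in the IAO basis, at B3LYP-D3(BJ)/def2-SVP. The calculation then gives a bond order of 0.52 for C5-C4 at the transition state. For the other carbon-carbon bonds of the ring the calculation gives a bond order of 0.99 for C5-C8, a bond order of 1.59 for C6-C8 and a bond order of 1.03 for C6-C4. The charges at the two carbons that join are, by the calculation, 0.16 e on C5 at the reactant end of the path and 0.32 e on C5 at the transition state. For the partner carbon the calculation gives -0.19 e on C4 at the reactant end of the path and -0.32 e on C4 at the transition state. Counted as progress, C5-C4 has covered 51% of the way to its product bond order. On the place of the transition state along the path, the blind forecast that the transition state would be late does not hold: the transition state is central.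

The energies remain, and for them the level is ωB97M-V/def2-TZVP//B3LYP-D3(BJ)/def2-SVP in the gas phase and the energies are given in electronic energy, unless something else is named; a barrier is counted from the minimum at the reactant end of the path. Between the two ends the calculation gives a reaction energy of 66.4 kcal/mol in electronic energy between the minima at the two ends of the path at ωB97M-V/def2-TZVP//B3LYP-D3(BJ)/def2-SVP in the gas phase. For the climb two further functionals were tried, and the calculation gives a barrier of 83.7 kcal/mol in electronic energy above the minimum at the reactant end of the path at B3LYP-D3(BJ)/def2-SVP in the gas phase. Then comes a barrier of 81.8 kcal/mol in electronic energy above the minimum at the reactant end of the path at M06-2X/def2-TZVP//B3LYP-D3(BJ)/def2-SVP in the gas phase. The value to be judged is a barrier of 81.0 kcal/mol in electronic energy above the minimum at the reactant end of the path at ωB97M-V/def2-TZVP//B3LYP-D3(BJ)/def2-SVP in the gas phase. On the barrier, the blind forecast of 72.0 kcal/mol for the barrier in electronic energy above the minimum at the reactant end of the path at ωB97M-V/def2-TZVP//B3LYP-D3(BJ)/def2-SVP in the gas phase came out 9.0 kcal/mol too low.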